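What sits on the reacting atoms, and what can you read off before any calculation? Here is the step as drawn: `C[c:5]1nc[cH:2][n:7][n:1]1.C1CC1[C:8]#[CH:4]>>C[c:5]1nc[cH:2][cH:4][c:8]1C1CC1.[N:7]#[N:1]`. As drawn, from left to right, this step is a Diels-Alder reaction of a triazine or pyridazine with an alkyne in which dinitrogen leaves in the same kinetic step. From the saddle point the path followed at this level leads down to the aromatic ring and dinitrogen and passes the bicyclic adduct's geometry without stopping at a minimum.

Take the left side. The six-membered ring of `C[c:5]1nc[cH:2][n:7][n:1]1` is a triazine with three ring nitrogens; N1 and N7 are bonded to each other, and they stand between C5 and C2. Which group sits on C5? A methyl group, and C5 also borders the remaining ring nitrogen. C2 bears a hydrogen, and its other ring neighbour is a carbon that bears a hydrogen as well. The partner, `[CH:4]#[C:8]C1CC1`, is a terminal alkyne: C8 carries a cyclopropyl group and C4 a hydrogen. What do you find on the right side? The molecule `C[c:5]1nc[cH:2][cH:4][c:8]1C1CC1` is a pyridine, with the methyl group on C5 and the cyclopropyl group on C8. Beside it stands `[N:7]#[N:1]`, dinitrogen, made of N1 and N7 joined by a triple bond. Which bonds are new? C5-C8 forms and C2-C4 forms. Which are gone? C5-N1 breaks and N7-C2 breaks. C8-C4, a triple bond in the alkyne, is a ring bond of the pyridine.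

All energies are electronic energies in the gas phase; each reaction energy is taken between the separate, relaxed molecules of the two sides; only the level of the energy changes: the geometries are those of B3LYP-D3(BJ)/def2-SVP. For this step the calculation gives a reaction energy of -96.1 kcal/mol at B3LYP-D3(BJ)/def2-SVP and of -98.2 kcal/mol at ωB97M-V/def2-TZVP: the reaction energy shifts by -2.1 kcal/mol. Over 156 counted steps of this class, the same change of level shifts the reaction energy by -2.1 kcal/mol in the median, by -3.2 kcal/mol to -1.1 kcal/mol in eight of ten; this step is among those counted and lies inside that span. On a further step of the class, take 2.1 kcal/mol off the value at B3LYP-D3(BJ)/def2-SVP, and the result estimates its reaction energy at ωB97M-V/def2-TZVP, usually to within 1.1 kcal/mol, that span's farthest reach from its median; the margin tells how well the one level can stand in for the other in this class, not how accurate either is. On this step -96.1 kcal/mol less 2.1 kcal/mol gives -98.2 kcal/mol, which is the value computed at ωB97M-V/def2-TZVP to the tenth.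

How often such an estimate holds was counted on some computed cases of the class; for further cases it may hold less often.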